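`CO/[C:2]([CH:10]=[CH2:8])=[CH:11]/[CH:6]=[CH:5]\[CH3:4]>>CO[C:2](=[CH:10]/[CH3:8])/[CH:11]=[CH:6]\[CH:5]=[CH2:4]`

`Oc1ccc(/[C:2]([CH:10]=[CH2:8])=[CH:11]/[CH:6]=[CH:5]\[CH3:4])cc1>>Oc1ccc([C:2](=[CH:10]/[CH3:8])/[CH:11]=[CH:6]\[CH:5]=[CH2:4])cc1`

Taken from left to right as drawn, the one reaction is a [1,7]-sigmatropic hydrogen shift and so is the other.

The single change between the two structures is the group on C2: in the methoxy member a methoxy group, bonded to C2 through its oxygen, and in the 4-hydroxyphenyl member a 4-hydroxyphenyl group, bonded to C2 through a ring carbon. On the left-hand side of each reaction stands an open triene whose seven-carbon chain runs C8, C10, C2, C11, C6, C5, C4; C8 is a methylene end, and C4 is a methyl end that carries H4. On the right-hand side stands an isomeric triene on the same chain, with C4 as the methylene end and C8 as the methyl end that carries H4. In both members the right-hand side has the new bond H4-C8, and H4-C4 is lost. C4-C5, C6-C11 and C2-C10 each rise to a double bond; C5-C6, C11-C2 and C10-C8 each drop to a single bond. On either side the group stands on C2, an atom whose bonds to C10 and C11 change, two bonds from C8 and four bonds from C4.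

At neither level is a structure relaxed again: reactants and products stand as optimised at B3LYP-D3(BJ)/def2-SVP; neither the kind of energy nor the medium changes: each number is an electronic reaction energy in the gas phase; either member's reaction energy is a difference between the reactant and the product, each at its lowest located minimum: right-hand side less left-hand side; which member has the lower, that is the more negative, reaction energy is said only for differences above 1.0 kcal/mol.

At B3LYP-D3(BJ)/def2-SVP the reaction energy of the methoxy member is 2.1 kcal/mol and that of the 4-hydroxyphenyl member 1.6 kcal/mol; neither is named as the lower, since 0.5 kcal/mol is too close to call.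

At ωB97M-V/def2-TZVP, 2.5 kcal/mol is computed as the reaction energy of the methoxy member, 1.0 kcal/mol as that of the 4-hydroxyphenyl member; the 4-hydroxyphenyl member's reaction energy is the lower of the two, by 1.5 kcal/mol.

Subtracting the methoxy member's reaction energy from the 4-hydroxyphenyl member's gives the energy of a formal exchange: the 4-hydroxyphenyl member's reaction forwards, the methoxy member's backwards.

The step from B3LYP-D3(BJ)/def2-SVP to ωB97M-V/def2-TZVP changes the reaction energy of the methoxy member by +0.4 kcal/mol and that of the 4-hydroxyphenyl member by -0.6 kcal/mol; with its sign, the difference is -0.5 kcal/mol before and -1.5 kcal/mol after the change, 1.0 kcal/mol apart.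

The count for this class covers 164 pairs built from 66 reactions: one reaction energy shifts by 0.7 kcal/mol and a pair's difference by 1.2 kcal/mol (median sizes); in eight pairs out of ten the difference changes by 2.3 kcal/mol at most; 96 pairs can be ranked at B3LYP-D3(BJ)/def2-SVP, and at ωB97M-V/def2-TZVP the ranking is unchanged in 80, reversed in none and lost, as too close, in 16; this pair was itself counted.

For one more pair from the class, carry the difference at B3LYP-D3(BJ)/def2-SVP over unchanged; eight times out of ten the difference at ωB97M-V/def2-TZVP lies within 2.3 kcal/mol of that; of the 96 ranked pairs the ranking survives in 80; single reaction energies are shifted no more than differences in this class: 0.7 kcal/mol against 1.2 kcal/mol in the median; agreement between the two settings is counted; the accuracy of either level is a separate matter.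

This pair's own difference changes by 1.0 kcal/mol between the two settings, within the rule's 2.3 kcal/mol; and a ranking is possible at ωB97M-V/def2-TZVP (the 4-hydroxyphenyl member lower) but not at B3LYP-D3(BJ)/def2-SVP.

How often such an estimate holds was counted on some computed cases of the class; for further cases it may hold less often.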